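`N[C:2](O)=[O:9].C=[CH:7][N:4](C)C`

How does the dimethylamino group get from C7 to C2 in `N[C:2](O)=[O:9].C=[CH:7][N:4](C)C>>C=[CH:7][O:9][C@:2](N)(O)[N:4](C)C`, and how high is the climb?

Begin with what the drawing shows. In `N[C:2](O)=[O:9]` the carbon C2 carries an amino group and a hydroxyl group, and a double bond ties it to O9. In `C=[CH:7][N:4](C)C` the nitrogen N4 carries two methyl groups and is joined to C7, and C7 holds a double bond to a methylene end. Now compare the two sides of the arrow. Two bonds form, N4-C2 and C7-O9. One bond breaks, N4-C7, and C2-O9 drops to a single bond. In `C=[CH:7][O:9][C@:2](N)(O)[N:4](C)C` the carbon C2 carries four groups: the amino group, the hydroxyl group, the dimethylamino group and O9, and O9 now links it to the vinyl group at C7. The amino group, the hydroxyl group and the two methyl groups keep their places. Try joining the atoms on paper in the order C2, N4, C7, O9 and back to C2. That one drawing holds both new bonds, the bond that breaks and the bond that drops to a single bond. The reacting atoms form a ring of four atoms at the transition state.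

Put the numbers aside for a moment and ask what someone with only these drawings would say. From the structures one would expect the lone pair on N4 to reach toward C2 first. The forecaster reasoned that this motion would push electron density onto O9. It reasoned that O9 would then close onto C7 and that N4 would leave C7 in the same motion. The forecaster expected a single transition state on a path of two stages, the attack on C2 and then the oxygen transfer. The forecaster judged that a strong bond between C7 and N4 and a reluctant C2 would place the transition state late. The forecaster reasoned that a ring of four atoms with no proton relay would make for a costly climb, and it guessed a figure for the barrier.

With that picture in mind, turn to the calculation and walk the path from the reactant end toward the product end. Two conventions come first. Barriers are counted from the complex of the two partners; unless something else is named they are given in electronic energy, in the gas phase, at B3LYP-D3(BJ)/def2-SVP. Charges are IAO charges and bond orders are Wiberg bond orders in the IAO basis.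

Keep your eye on three bonds from here on: N4-C2, C7-O9 and N4-C7. Take a point on the climb and read all three there. 25% into the stretch of the path in which the bonds change, the electronic energy at B3LYP-D3(BJ)/def2-SVP in the gas phase stands at 41.2 kcal/mol above the complex of the two partners; N4-C2 is 1.93 Å long (bond order 0.30), C7-O9 is 2.27 Å long (0.04), N4-C7 is 1.44 Å long (1.01).

Where does the transition state lie? The transition state comes at 62% of the stretch of the path in which the bonds change. How high is it? The calculation gives a barrier of 76.1 kcal/mol in electronic energy above the complex of the two partners at B3LYP-D3(BJ)/def2-SVP in the gas phase. Beside it stands a barrier of 70.0 kcal/mol in electronic energy above the complex of the two partners at ωB97M-V/def2-TZVP//B3LYP-D3(BJ)/def2-SVP in the gas phase. The blind forecast of 45.0 kcal/mol for the barrier in electronic energy above the complex of the two partners at B3LYP-D3(BJ)/def2-SVP in the gas phase was 31.1 kcal/mol too low. For the position of the saddle point, the blind forecast that the transition state would be late does not hold: judged by how far the bond changes have come, the transition state is central.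

Do the bonds change together or one after the other? Read each bond in turn. N4-C2 reaches half of its change at 38% of the stretch of the path in which the bonds change, C7-O9 reaches half of its change at 61% of that stretch, and N4-C7 reaches half of its change at 63% of that stretch. Along the path C7-O9 lags behind N4-C2. At the transition state, N4-C7 is less advanced than N4-C2. As to the sequence, the blind forecast that N4-C2 would change before N4-C7 along the path holds: along the path N4-C2 changes before N4-C7. The forecast that the path would run in two stages does not hold: along the path the bonds change in one stage.

Past the saddle point, return to the same three bonds and read them once more. 74% into the stretch of the path in which the bonds change, the electronic energy at B3LYP-D3(BJ)/def2-SVP in the gas phase stands at 68.3 kcal/mol above the complex of the two partners; N4-C2 is 1.50 Å long (bond order 0.87), C7-O9 is 1.54 Å long (0.81), N4-C7 is 1.88 Å long (0.35). At 74% of that stretch the path is not yet at its end: the energy there lies 37.7 kcal/mol above the minimum at the product end of the path. The step carries a reaction energy of 30.6 kcal/mol in electronic energy between the minima at the two ends of the path at B3LYP-D3(BJ)/def2-SVP in the gas phase.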